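Question: which bonds have to be made and broken in `C[CH:1]=[N+:7]=[N-:9].C1COC([C:3]#[N:2])O1>>C[C@@H:1]1[N:7]=[N:9][N:2]=[C:3]1C1OCCO1`, and what sits at the reacting atoms?

The step drawn here, read from left to right, is a 1,3-dipolar cycloaddition of a diazo compound to a nitrile.

C1-C3 and N9-N2 have to be made, and these are the two new bonds of the product side. No bonded pair of the left side comes apart, and no bond is gone outright. C1-N7 drops to a single bond, and C3-N2, a triple bond on the left, is a double bond on the right.

The diazo compound `C[CH:1]=[N+:7]=[N-:9]` is diazoethane, a chain of C1, N7 and N9. C1 bears a methyl group and one hydrogen, N7 a formal positive charge and N9 a formal negative charge. In the nitrile `[N:2]#[C:3]C1OCCO1`, C3 carries a ring of five atoms, three carbons and two oxygens, and is attached to the ring carbon that stands between the two oxygens. The product `C[C@@H:1]1[N:7]=[N:9][N:2]=[C:3]1C1OCCO1` is one neutral molecule with a new ring of five atoms: C1, N7, N9, N2 and C3. The formal charges on N7 and N9 are gone. C1 carries four different groups, the methyl group, its hydrogen, N7 and C3, and is drawn as one stereoisomer. C3 is joined to C1, to N2 and to the carbon between the two oxygens.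

One set of geometries, optimised at B3LYP-D3(BJ)/def2-SVP, serves both levels; electronic energies in the gas phase are used throughout; a reaction energy is the difference between the separate, relaxed molecules of the two sides. At B3LYP-D3(BJ)/def2-SVP this step's reaction energy is -16.9 kcal/mol; at ωB97M-V/def2-TZVP it is -20.2 kcal/mol: a shift of -3.3 kcal/mol. In this class, with 63 steps counted, the median shift is -2.8 kcal/mol, with eight of ten between -4.2 kcal/mol and -0.4 kcal/mol; this step is among those counted and lies inside that span. On a further step of the class, take 2.8 kcal/mol off its reaction energy at B3LYP-D3(BJ)/def2-SVP to estimate the one at ωB97M-V/def2-TZVP; 2.4 kcal/mol is the margin (how far that span reaches from its median); such a margin covers the move from one level to the other and says nothing of the error left at the second. On this step: -16.9 kcal/mol less 2.8 kcal/mol gives -19.7 kcal/mol, against -20.2 kcal/mol at ωB97M-V/def2-TZVP, 0.5 kcal/mol away, inside the margin.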